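What does swapping one group on one carbon do to the barrier of a hydrogen shift? We put the cyclobutyl member on the board: `C=C/[CH:5]=[CH:1]\[CH:9]=[CH:2]/[CH2:7]C1CCC1>>C=C[CH2:5]/[CH:1]=[CH:9]\[CH:2]=[CH:7]\C1CCC1`. Beside it goes the 4-(trifluoromethyl)phenyl member: `C=C/[CH:5]=[CH:1]\[CH:9]=[CH:2]/[CH2:7]c1ccc(C(F)(F)F)cc1>>C=C[CH2:5]/[CH:1]=[CH:9]\[CH:2]=[CH:7]\c1ccc(C(F)(F)F)cc1`. Reading the drawings, we see H7 leave C7 and arrive on C5, across the three atoms C2, C9 and C1. H7-C5 forms and H7-C7 breaks. C7-C2 rises to a double bond and C9-C1 rises to a double bond, while C2-C9 drops to a single bond and C1-C5 drops to a single bond.

Only the group on C7 differs between the two molecules. That group sits directly on an atom that gives up a bond, at one end of H7-C7. Does the swap reach the barrier, and in which direction? Does anything shift at the transition state? Where does each step end?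

Unless something else is named, an energy here is an electronic energy at ωB97M-V/def2-TZVP on geometries from B3LYP-D3(BJ)/def2-SVP in the gas phase and a barrier is counted from the reactant at its lowest located minimum. Turning to the barrier, from the cyclobutyl member to the 4-(trifluoromethyl)phenyl member the barrier in electronic energy above the reactant at its lowest located minimum at ωB97M-V/def2-TZVP//B3LYP-D3(BJ)/def2-SVP in the gas phase goes down by 2.9 kcal/mol, from 41.9 kcal/mol to 39.0 kcal/mol.

Now we look at the two saddle points. By bond order is meant the Wiberg bond order in the IAO basis, by charge the IAO charge, at B3LYP-D3(BJ)/def2-SVP. Along the path, the transition state is central in both members. The swapped group stands on C7. The bond to ask about next is H7-C7: how much of its change in bond order has it made in each member? Then comes H7-C5, at the other end of the shift: how much of its change has it made? And what charges sit on H7, on C7 and on C5? Setting the two transition states beside each other, the two members are about the same in the share of its change in bond order that H7-C5 has made, the share of its change in bond order that H7-C7 has made, the charge on H7, the charge on C7 and the charge on C5, all at the transition state.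

Both products carry the group on C7, now double-bonded to C2. How do the two reaction energies compare? The reaction energy in electronic energy between the reactant and the product, each at its lowest located minimum at ωB97M-V/def2-TZVP//B3LYP-D3(BJ)/def2-SVP in the gas phase for the cyclobutyl member, 2.6 kcal/mol, is higher than that for the 4-(trifluoromethyl)phenyl member, 0.7 kcal/mol.

For a second look at the two barriers, the barrier in electronic energy above the reactant at its lowest located minimum at B3LYP-D3(BJ)/def2-SVP in the gas phase for the 4-(trifluoromethyl)phenyl member, 35.9 kcal/mol, is lower than that for the cyclobutyl member, 39.7 kcal/mol.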